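I start with the drawing: `[cH:10]1[c:2](C(=O)Nc2c3-c(css3)n(Cc3ccccc3)c2=O)[cH:7]c(O)c(C(C)C)[c:5]1[O:11][C:8](C)(C)[CH:9]=[CH2:1]>>C[C:8](=[CH:9][CH2:1][C@@H:10]1[C:2](=[CH:7]C(=C([C:5]1=[O:11])C(C)C)O)C(=O)Nc1c(n(c2cssc1-2)Cc1ccccc1)=O)C`. The forecaster thought first of the ring: a cyclohexadienone on the product side should cost energy at the saddle point. In kind, the step is the Claisen rearrangement of an allyl aryl ether.

I commit to what the drawing says. C1-C10 forms. C8-O11 breaks. C8 carries two methyl groups. C2 bears the amide and stands next to C10. An isopropyl group and a hydroxyl group also sit on the ring. In the product, O11 is a carbonyl oxygen on C5. C9-C8 becomes a double bond there, and C1-C9 becomes a single bond. C2-C7 is a double bond in the product, and C10 carries the new side chain.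

Now the forecast, step by step. The forecaster reasoned that the step was uphill and that the barrier should carry that cost. It thought the tertiary carbon C8 should weaken C8-O11 and favour allyl cation or radical character there. It expected the new trisubstituted alkene to help as well. The forecaster judged that both effects should lower the barrier. It expected the amide on C2 to change the barrier only slightly. The forecaster concluded with a single figure for the barrier.

Then the two lengths. The forecaster pictured a dissociative transition state, with the tertiary centre letting C8-O11 stretch a long way. It expected the forming C1-C10 bond to be long too, since the ring carbon should be a weak nucleophile.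

I turn to the calculation. The source of the geometries and energies is a neural network potential, OrbMol v2. Barriers count from the path's first minimum, in gas-phase electronic energy, where nothing else is named.

What do the two sides of the step cost? I write down a reaction energy of 5.0 kcal/mol from one end of the path to the other. How high is the saddle point? The calculation arrives at a barrier that comes to 32.6 kcal/mol. The blind guess of 31.0 kcal/mol for the barrier lay 1.6 kcal/mol too low. The path was traced from a single starting conformer.

Now the bonds, one group at a time. GFN2-xTB provided the Wiberg bond orders. Inside the ring I note a C5-C10 bond order of 1.19 in the transition structure and a C10-C2 bond order of 1.25. Beside them I put a C2-C7 bond order of 1.50 and an O11-C5 bond order of 1.45. In the allyl unit I read a C9-C8 bond order of 1.41 and a C1-C9 bond order of 1.49.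

I take the bond that breaks now. C8-O11 shows a C8-O11 bond order of 0.25. For its length I note C8-O11 of length 1.46 Å at the path's start, then C8-O11 at 2.14 Å in the transition state. The forecast of 2.35 Å for C8-O11 proved 0.21 Å too long.

One bond remains, the one that forms. C1-C10 shows a C1-C10 bond order of 0.33. For its length I set down C1-C10 at 1.57 Å at the product end of the path, and beside it C1-C10 at 2.18 Å in the transition state. The guess of 2.45 Å for C1-C10 ended up 0.27 Å too long. The potential stands in for ωB97M-V/def2-TZVPD. One shift fitted to DFT on steps of this kind lowered the energy of the saddle point by three tenths of a kcal/mol.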